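`CC(C)(C)[NH2+:9][BH3-:6].O=[C:1]=[O:4]`

Notes to self on this step, structures only to begin with. N9 carries a tert-butyl group and two hydrogens, one of them H9, and it is joined to B6. B6 carries three hydrogens, one of them H6. As drawn, N9 has a formal plus charge and B6 a formal minus charge. On the other partner, C1 has no hydrogen and only two neighbours, O4 and a second oxygen, each joined to it by a double bond.

The reaction as drawn: `CC(C)(C)[NH2+:9][BH3-:6].O=[C:1]=[O:4]>>CC(C)(C)[NH:9][BH2:6].O=[CH:1][OH:4]`

The step drawn here, read from left to right, is a transfer of two hydrogens from an amine borane to carbon dioxide.

Reading across the arrow, H6 moves from B6 to C1 and H9 moves from N9 to O4. Two bonds form, H6-C1 and H9-O4, and two break, H9-N9 and B6-H6. C1-O4 drops to a single bond, while the second oxygen stays doubly bonded to C1. On the right, N9 keeps its tert-butyl group and one hydrogen, B6 keeps two hydrogens, the two atoms are still joined, and the formal charges are gone. So one partner gives up a hydrogen from each of two neighbouring atoms, and the other takes them up on two neighbouring atoms.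

Conventions for these notes: the level is B3LYP-D3(BJ)/def2-SVP in the gas phase and the energies are given in electronic energy, unless something else is named; a barrier is counted from the complex of the two partners. For the bonds, charges are IAO charges and bond orders are Wiberg bond orders in the IAO basis.

The atoms to watch are H6 and H9, each with its old and its new neighbour. Where do they stand midway through the stretch?

50% into the stretch of the path in which the bonds change, the electronic energy at B3LYP-D3(BJ)/def2-SVP in the gas phase stands at 21.4 kcal/mol above the complex of the two partners; H9-O4 is 1.30 Å long (bond order 0.35), H6-C1 is 1.25 Å long (0.58), H9-N9 is 1.20 Å long (0.52), B6-H6 is 1.53 Å long (0.34).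

Where does the transition state lie? The transition state comes at 51% of the stretch of the path in which the bonds change.

How high does the energy stand there? The calculation gives a 21.6 kcal/mol barrier in electronic energy above the complex of the two partners at B3LYP-D3(BJ)/def2-SVP in the gas phase. Beside it stands a 26.7 kcal/mol barrier in electronic energy above the complex of the two partners at ωB97M-V/def2-TZVP//B3LYP-D3(BJ)/def2-SVP in the gas phase.

How much of the bond change is done at that point? The four forming and breaking bonds have made 58% of their change in bond order at the transition state, on average: by that measure (under 40% early, over 60% late) it is central; where it lies on the way, in per cent of the stretch, is another measure.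

How do H6-C1 and H9-N9 stand against each other at the transition state? H6-C1 is further along than H9-N9 at the transition state.

Along the path the bonds change in one stage.

Next, back to the same four bonds, with O4 and C1 as the atoms to look at. What do H9-O4 and H6-C1 look like toward the close of the stretch?

99% into the stretch of the path in which the bonds change, the electronic energy at B3LYP-D3(BJ)/def2-SVP in the gas phase stands at 9.4 kcal/mol above the complex of the two partners; H9-O4 is 0.99 Å long (bond order 0.75), H6-C1 is 1.12 Å long (0.85), H9-N9 is 1.81 Å long (0.10), B6-H6 is 1.97 Å long (0.06). At 99% of that stretch the path is not yet at its end: the energy there lies 5.3 kcal/mol above the minimum at the product end of the path. The path carries a reaction energy in electronic energy between the minima at the two ends of the path at B3LYP-D3(BJ)/def2-SVP in the gas phase that comes to 4.1 kcal/mol.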